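`O=[N+]([O-])c1cccc(/[CH:2]=[CH:6]\[O:4][CH2:5][C:7]#[CH:1])c1`

Let's begin with what sits on the reacting atoms. C2 carries the aryl ring with its meta nitro group, and it is double-bonded to C6. C6 is joined to O4, O4 to the methylene carbon C5, and C5 to the alkyne carbon C7, whose neighbour C1 is the terminal alkyne carbon. Now write the step down: `O=[N+]([O-])c1cccc(/[CH:2]=[CH:6]\[O:4][CH2:5][C:7]#[CH:1])c1>>O=[N+]([O-])c1cccc([C@H:2]([CH:1]=[C:7]=[CH2:5])[CH:6]=[O:4])c1`.

The step drawn here, read from left to right, is a propargyl Claisen-type [3,3]-sigmatropic rearrangement to an allene.

What do you see changing? C2-C1 forms and O4-C5 breaks. C6-O4 rises to a double bond, C2-C6 drops to a single bond, C1-C7 drops to a double bond, and C5-C7 rises to a double bond. The reacting atoms form a ring of six atoms at the transition state.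

How high would you put the barrier? The forecaster pictured bond making and bond breaking as roughly synchronous. The forecaster expected the cis geometry of the enol ether to raise the barrier. The forecaster thought the remote nitro group would only weakly affect it. And the energy of the whole step? From the structures one would expect the strong new carbonyl to make the step release energy. The forecaster reasoned that the allene and the lost aryl conjugation would take back some of that release.

Now you need a convention for the count: the level is ωB97M-V/def2-TZVP//B3LYP-D3(BJ)/def2-SVP in the gas phase and the energies are given in electronic energy, unless something else is named; a barrier is counted from the reactant at its lowest located minimum. How high is the saddle point, then? The calculation gives a barrier of 33.5 kcal/mol in electronic energy above the reactant at its lowest located minimum at ωB97M-V/def2-TZVP//B3LYP-D3(BJ)/def2-SVP in the gas phase. The blind forecast of 30.0 kcal/mol for the barrier in electronic energy above the reactant at its lowest located minimum at ωB97M-V/def2-TZVP//B3LYP-D3(BJ)/def2-SVP in the gas phase was 3.5 kcal/mol too low.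

Let's walk through the kinds of energy, beginning from that bare electronic value. Going from electronic energy to electronic energy with zero-point energy at B3LYP-D3(BJ)/def2-SVP in the gas phase lowers the barrier, counted from the reactant at its lowest located minimum, by 1.9 kcal/mol. Enthalpy comes next, with a barrier of 31.2 kcal/mol in enthalpy above the reactant at its lowest located minimum at ωB97M-V/def2-TZVP//B3LYP-D3(BJ)/def2-SVP in the gas phase.

What is the free energy of activation? It is the thermodynamic cost of reaching the saddle point, heat and disorder both counted, the quantity on which a rate depends.

The harmonic treatment brings a barrier of 33.6 kcal/mol in free energy (harmonic, 1 atm) above the reactant at its lowest located minimum at ωB97M-V/def2-TZVP//B3LYP-D3(BJ)/def2-SVP in the gas phase. Treat the low modes after Grimme and you have a barrier of 32.6 kcal/mol in free energy (low modes after Grimme, 1 atm) above the reactant at its lowest located minimum at ωB97M-V/def2-TZVP//B3LYP-D3(BJ)/def2-SVP in the gas phase. Change the standard state and you reach a barrier of 32.6 kcal/mol in free energy (low modes after Grimme, 1 M) above the reactant at its lowest located minimum at ωB97M-V/def2-TZVP//B3LYP-D3(BJ)/def2-SVP in the gas phase.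

Where does the count begin? One molecule goes in here, and the minimum at the reactant end of the path is a starting point of its own. Counted from there, you read a barrier of 33.5 kcal/mol in electronic energy above the minimum at the reactant end of the path at ωB97M-V/def2-TZVP//B3LYP-D3(BJ)/def2-SVP in the gas phase.

And where does the step lead? The path closes with a reaction energy of -18.7 kcal/mol in electronic energy between the minima at the two ends of the path at ωB97M-V/def2-TZVP//B3LYP-D3(BJ)/def2-SVP in the gas phase. The two sides show a reaction energy of -18.7 kcal/mol in electronic energy between the separate, relaxed molecules of the two sides at ωB97M-V/def2-TZVP//B3LYP-D3(BJ)/def2-SVP in the gas phase. The two minima also show a reaction energy of -18.2 kcal/mol in electronic energy between the minima at the two ends of the path at B3LYP-D3(BJ)/def2-SVP in the gas phase. The blind forecast of -11.0 kcal/mol for the reaction energy in electronic energy between the separate, relaxed molecules of the two sides at ωB97M-V/def2-TZVP//B3LYP-D3(BJ)/def2-SVP in the gas phase was 7.7 kcal/mol too high.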